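What does the step `[N-:9]=[N+:1]=[O:3].C[C:7]#[C:8]c1ccccc1F>>C[c:7]1[n:9][n:1][o:3][c:8]1-c1ccccc1F` do to its atoms, and what does the calculation make of its two sides? On the alkyne, C7 bears a methyl group and C8 bears a phenyl ring with a fluorine on the ring carbon ortho to C8. In the other reactant, N1 stands in the middle of an open chain of three atoms, with O3 at one end and N9 at the other; N1 carries a formal positive charge and N9 a formal negative charge. As drawn, from left to right, this step is a 1,3-dipolar cycloaddition of nitrous oxide to an alkyne.

The left side holds two separate molecules, and the right side holds one: a five-membered ring of two carbons, two nitrogens and one oxygen. Nitrous oxide brings three of the ring atoms and the alkyne brings two. Two bonds form: O3-C8 joins the oxygen end of the chain to the carbon bearing the fluorinated ring, and N9-C7 joins the nitrogen end to the carbon bearing the methyl group. The O3-N1 double bond drops to a single bond. C7-C8 is a triple bond in the alkyne and a ring bond in the product. The product is drawn with formal charges on neither N1 nor N9.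

A reaction energy here is the product side's energy less the reactant side's, taken between the separate, relaxed molecules of the two sides; the class is one in which two molecules become one; the level is B3LYP-D3(BJ)/def2-SVP in the gas phase, for geometries and harmonic frequencies too; 298.15 K, every species an ideal gas at 1 atm. This step's reaction energy is -43.3 kcal/mol in electronic energy and -27.6 kcal/mol in free energy: a correction of +15.7 kcal/mol. +13.7 kcal/mol is the entropy term by itself: two freely moving molecules have become one, which trades translation and rotation for vibration; the remaining +2.0 kcal/mol of the correction comes from zero-point energy and thermal enthalpy. Taking every class together, over 22,021 computed steps in which two molecules become one, none larger than 28 non-hydrogen atoms, the median correction is +18.1 kcal/mol, four in five from +16.1 kcal/mol to +19.7 kcal/mol; for a step whose class is not counted, that gives: electronic reaction energy plus 18.1 kcal/mol, margin 2.0 kcal/mol. That count is mostly of cycloadditions, though, and a whole class of any kind can lie outside its margin, often at about 15 kcal/mol. Within the class, over 56 counted steps, the correction has its median at +15.6 kcal/mol; +14.5 kcal/mol to +16.6 kcal/mol holds four of five; the step told here stands inside that range. On a further step of the class the estimate of the reaction energy in free energy is its electronic reaction energy plus 15.6 kcal/mol, give or take 1.1 kcal/mol, as far as that range reaches from the median; what the margin covers is the correction's spread, not the error of a reaction energy. Worked on this step, the rule by the count of molecules gives -25.2 kcal/mol; computed: -27.6 kcal/mol; 2.4 kcal/mol apart, outside the count's margin of 2.0 kcal/mol. By the class's rule the estimate is -43.3 kcal/mol plus 15.6 kcal/mol, or -27.7 kcal/mol: a gap of 0.1 kcal/mol to the computed -27.6 kcal/mol, inside that rule's margin of 1.1 kcal/mol; of the two the class's rule lands nearer.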